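How does the allyl chain in this molecule get from sulfur onto oxygen, and what does that cost?

Good question, so let us begin at the reactant end of the path, where every bond is still as drawn on the left, and read the structures slowly. The reaction as drawn is `COC(=O)c1ccc([S@:4]([CH2:3][CH:1]=[CH2:5])=[O:9])cc1>>COC(=O)c1ccc([S:4][O:9][CH2:5][CH:1]=[CH2:3])cc1`. On the left, sulfur S4 carries three things: the benzene ring with its ester group, the oxygen O9, and the methylene carbon C3. C3 is joined to C1, and C1 carries a double bond to the terminal carbon C5. On the right, O9 stands between S4 and C5, and the double bond lies between C1 and C3. The ester group stays as drawn on both sides.

The step drawn here, read from left to right, is a [2,3]-sigmatropic rearrangement of an allylic sulfoxide or selenoxide (the Mislow-Evans type).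

Now compare the two drawings bond by bond. C5-O9 forms and C3-S4 breaks. C1-C3 rises to a double bond, C5-C1 drops to a single bond, and S4-O9 drops to a single bond. That makes one bond gained, one bond lost and three others changing order. The reacting atoms C1, C3, S4, O9 and C5 form a ring of five atoms at the transition state.

From here on, two conventions apply. Unless something else is named, an energy here is an electronic energy at B3LYP-D3(BJ)/def2-SVP in the gas phase, and a barrier is counted from the minimum at the reactant end of the path. The charges are IAO charges and the bond orders are of Wiberg's kind, in the IAO basis.

Where along the path does the transition state lie? The transition state lies at 51% of the stretch of the path in which the bonds change, and judged by how far the bond changes have come, the transition state is central.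

Look now at the forming bond C5-O9 and the breaking bond C3-S4. The calculation finds that at 50% of the stretch of the path in which the bonds change the electronic energy at B3LYP-D3(BJ)/def2-SVP in the gas phase is 11.0 kcal/mol above the minimum at the reactant end of the path, with C5-O9 at 2.14 Å (bond order 0.32), C3-S4 at 2.47 Å (0.34).

How high is the climb? The step has a barrier in electronic energy above the minimum at the reactant end of the path at B3LYP-D3(BJ)/def2-SVP in the gas phase that comes to 10.9 kcal/mol. Beside it stands a barrier in electronic energy above the minimum at the reactant end of the path at ωB97M-V/def2-TZVP//B3LYP-D3(BJ)/def2-SVP in the gas phase that comes to 23.2 kcal/mol.

Do C3-S4 and C5-O9 change together, or one after the other? Along the path C3-S4 changes before C5-O9. C3-S4 is half changed at 43% of the stretch of the path in which the bonds change, and C5-O9 is half changed at 64% of that stretch.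

Now take C5-O9 and C3-S4 at one point beyond that. At 98% of the stretch of the path in which the bonds change the electronic energy at B3LYP-D3(BJ)/def2-SVP in the gas phase is 2.5 kcal/mol below the minimum at the reactant end of the path, with C5-O9 at 1.49 Å (bond order 0.87), C3-S4 at 2.84 Å (0.04).

The point at 98% of that stretch is not the path's end: its energy stands 8.2 kcal/mol above the minimum at the product end of the path. The step as a whole has a reaction energy in electronic energy between the minima at the two ends of the path at B3LYP-D3(BJ)/def2-SVP in the gas phase that comes to -10.7 kcal/mol. The def2-SVP basis is too small for the bonds of oxidised sulfur. On the same geometries the more reliable ωB97M-V/def2-TZVP gives this step a reaction energy of -0.7 kcal/mol. In solution an allylic sulfoxide is as a rule more stable than its sulfenate, so that rearrangement usually runs slightly uphill.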